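Which bonds have to be made and broken in `CC[CH:8]=[N+:9]=[N-:4].C[C:6]([N+](=O)[O-])=[CH2:7]>>CC[C@@H:8]1[N:9]=[N:4][CH2:7][C@:6]1(C)[N+](=O)[O-]`, and how far does its barrier depend on the calculation behind it?

The step drawn here, read from left to right, is a 1,3-dipolar cycloaddition of a diazo compound to an alkene.

Two bonds have to be made: C8-C6 and N4-C7. As drawn, no bond is cut outright. C8-N9 drops to a single bond, and C6-C7 drops to a single bond. N9-N4 is drawn as a double bond on both sides of the arrow, so the drawing gives it no change of its own.

Now the two molecules. In the diazo compound, `CC[CH:8]=[N+:9]=[N-:4]`, C8 carries an ethyl group and one hydrogen and is doubly bonded to N9. N9 bears a formal positive charge, and N4, the terminal atom, bears a formal negative charge. In the alkene, `[CH2:7]=[C:6](C)[N+](=O)[O-]`, the double bond joins C6 and C7. C7 is a methylene end with two hydrogens. C6 carries a methyl group and a nitro group, attached through the nitro nitrogen.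

The two ends of the diazo unit meet the two alkene carbons: C8 meets C6, the carbon with the methyl and nitro groups, and N4 meets C7, the methylene end. At the saddle point the reacting atoms form a ring of five atoms.

The product, `CC[C@@H:8]1[N:9]=[N:4][CH2:7][C@:6]1(C)[N+](=O)[O-]`, has a new five-membered ring, closed by C8-C6 and N4-C7. The formal charges on N9 and N4 are gone, while the nitro group keeps its own. C6 now bears no hydrogen, and C8 and C6 are drawn as stereocentres.

Geometries from B3LYP-D3(BJ)/def2-SVP; on them electronic energies in the gas phase, barriers from the separated molecules.

Between M06-2X/def2-TZVP and ωB97M-V/def2-TZVP this step's barrier moves by -0.8 kcal/mol: from 9.5 kcal/mol to 8.7 kcal/mol.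

For that change the class's median is -1.5 kcal/mol over 633 steps computed alike; eight of ten lie between -2.0 kcal/mol and -0.9 kcal/mol; this step lies over the upper end of that span.

For a next step of this class computed alike: add the class's median to the barrier at M06-2X/def2-TZVP and allow for 0.6 kcal/mol: so near the sum came to the barrier at ωB97M-V/def2-TZVP in eight of ten or more of these steps.

On this step itself 9.5 kcal/mol with the median added gives 8.0 kcal/mol, 0.7 kcal/mol from the 8.7 kcal/mol at ωB97M-V/def2-TZVP: outside that allowance.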